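Two bonds have to be made in `F[C:8]([CH:9]=[CH2:7])=[CH2:4].C[N:2]=[O:5]>>C[N:2]1[CH2:7][CH:9]=[C:8](F)[CH2:4][O:5]1`: C7-N2 forms and C4-O5 forms. Nothing has to be cut right through: C7-C9, C8-C4 and N2-O5 are double bonds, and each drops to a single bond, while C9-C8 rises to a double bond. As drawn, from left to right, this step is a hetero-Diels-Alder reaction of a diene with a heterodienophile. The diene is `[CH2:7]=[CH:9][C:8](=[CH2:4])F`, a chain of four carbons, C7, C9, C8 and C4, with its two double bonds joined by the single bond C9-C8. Both ends of that chain, C7 and C4, are methylene ends with two hydrogens each and nothing else on them. C9 carries one hydrogen. C8 carries the fluorine, the one substituent on the diene, so the fluorine stands on an inner carbon of the chain, next to the end C4. The partner is `C[N:2]=[O:5]`, nitrosomethane: N2 and O5 joined by a double bond, a methyl group on N2, and no substituent on O5. Both molecules are neutral as drawn. N2 pairs with C7, the methylene end next to the hydrogen-bearing C9, and O5 pairs with C4, the methylene end next to the fluorine-bearing C8. The transition state of this step is endo, and at that saddle point the reacting atoms form a ring of six atoms. New in the product is a six-membered ring in which nitrogen and oxygen stand side by side: N2 now bears the methyl group, C7 and O5, O5 bears N2 and C4, and the one remaining double bond of the ring carries the fluorine on C8. Barriers from the separated molecules, in electronic energy, in the gas phase, on geometries optimised at B3LYP-D3(BJ)/def2-SVP. This step's barrier is 10.8 kcal/mol at B3LYP/def2-SVP and 5.0 kcal/mol at B3LYP-D3(BJ)/def2-SVP: it moves by -5.8 kcal/mol. The class's own record, 638 steps computed alike: a median move of -7.2 kcal/mol, eight of ten from -8.9 kcal/mol to -6.0 kcal/mol: this step lies over the upper end of that span. Add the class's median to a barrier at B3LYP/def2-SVP: in eight of ten or more of these steps the sum lay within 1.7 kcal/mol of the barrier at B3LYP-D3(BJ)/def2-SVP; on a next step of the class allow for as much. Tried on this step: 3.6 kcal/mol expected, 5.0 kcal/mol found at B3LYP-D3(BJ)/def2-SVP: off by 1.4 kcal/mol, inside the allowance. With the geometries unchanged, a better level, ωB97M-V/def2-TZVP, gives this step a barrier of 14.1 kcal/mol.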